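What sits on the reacting atoms? That has to be settled from the drawing alone, so the drawing comes at once: `[CH:7]#[N+:5][S-:1].C[C:4](c1ncco1)=[O:3]>>C[C@@:4]1(c2ncco2)[CH:7]=[N:5][S:1][O:3]1`. C4 is the carbonyl carbon of the ketone. It carries a methyl group and an oxazole ring, attached through the ring carbon that stands between the ring nitrogen and the ring oxygen. O3 is the carbonyl oxygen. In the other partner, C7 bears one hydrogen and is triple-bonded to N5, which holds the positive formal charge, and S1 at the other end holds the negative one.

Two bonds form, C7-C4 and S1-O3. C4-O3 drops to a single bond, and C7-N5 is drawn as a double bond in the product. The product contains a new five-membered ring. The step drawn here, read from left to right, is a 1,3-dipolar cycloaddition of a nitrile sulfide to a carbonyl group. This way round is computed here as a rival to the other one; whether partners of these two kinds take it in an experiment is not said here.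

How high is the saddle point on the way there? Before any figure can mean something, a sceptic has to ask what kind of energy it is, where the count starts and which level produced it. Energies are given in electronic energy at ωB97M-V/def2-TZVP//B3LYP-D3(BJ)/def2-SVP in the gas phase, unless something else is named, and a barrier is counted from the separated molecules. On that footing, the calculation finds a barrier in electronic energy above the separated molecules at ωB97M-V/def2-TZVP//B3LYP-D3(BJ)/def2-SVP in the gas phase that comes to 18.2 kcal/mol.

Is that figure tied to one level of theory? The test is to leave the structures untouched and change only the method that evaluates them. With the saddle point and the minima on both sides kept as optimised at B3LYP-D3(BJ)/def2-SVP, the barrier in electronic energy above the separated molecules in the gas phase comes to 15.0 kcal/mol at B3LYP-D3(BJ)/def2-SVP, 20.4 kcal/mol at M06-2X/def2-TZVP, 14.5 kcal/mol at PBE0-D3(BJ)/def2-TZVP, 20.5 kcal/mol at ωB97X-D/def2-TZVP and 18.2 kcal/mol at ωB97M-V/def2-TZVP.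

How far does each of the other levels stand from the one that supplied the geometries? Take them one at a time. Set against B3LYP-D3(BJ)/def2-SVP, M06-2X/def2-TZVP//B3LYP-D3(BJ)/def2-SVP raises the barrier, counted from the separated molecules, by 5.4 kcal/mol, both in electronic energy in the gas phase. Next, set against B3LYP-D3(BJ)/def2-SVP, PBE0-D3(BJ)/def2-TZVP//B3LYP-D3(BJ)/def2-SVP moves the barrier, counted from the separated molecules, by 0.5 kcal/mol, which counts as about the same, both in electronic energy in the gas phase. Then, set against B3LYP-D3(BJ)/def2-SVP, ωB97X-D/def2-TZVP//B3LYP-D3(BJ)/def2-SVP raises the barrier, counted from the separated molecules, by 5.5 kcal/mol, both in electronic energy in the gas phase.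

Where does the step lead once the saddle point is passed? The path ends with a reaction energy in electronic energy between the minima at the two ends of the path at B3LYP-D3(BJ)/def2-SVP in the gas phase that comes to -3.8 kcal/mol. The same minima have a reaction energy in electronic energy between the minima at the two ends of the path at ωB97M-V/def2-TZVP//B3LYP-D3(BJ)/def2-SVP in the gas phase that comes to -17.4 kcal/mol.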